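To see the groups on the reacting atoms, the drawing: `C[C:4](=O)[C@@:6]1(C)[CH:7]=[CH:5][C:2](c2ccc(F)cc2)=[CH:3]1>>C[C:4](=O)[C@H:3]1[C:6](C)=[CH:7][CH:5]=[C:2]1c1ccc(F)cc1`. C4 is the carbonyl carbon of an acetyl group, and in the reactant it is bonded to C6, a ring carbon that also bears a methyl group. The step drawn here, read from left to right, is a [1,5]-sigmatropic shift of an acyl group around a cyclopentadiene ring.

The ring of the reactant has five carbons, which in ring order are C6, C7, C5, C2 and C3, with C3 bonded back to C6. C6 is the one saturated carbon of the ring. C7 and C5 each bear one hydrogen and share a double bond. C2 and C3 share the other double bond: C2 bears a para-fluorophenyl group, and C3 bears one hydrogen. So C6 has two ring neighbours, C7 and C3, and C3 is the one that belongs to the double bond carrying the aryl group.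

One bond breaks and one forms. C4-C6 breaks and C4-C3 forms, so the acetyl group changes ring carbon, while C4 keeps its oxygen and its methyl group. The ring bonds change as well: C6-C7 rises to a double bond, C2-C5 rises to a double bond, C3-C2 drops to a single bond, and C5-C7 drops to a single bond.

In the product C3 is the saturated ring carbon, bearing the acetyl group and its hydrogen, and C6 is a double-bond carbon bearing the methyl group. The stereocentre of the reactant is C6, with four different groups on it, and the stereocentre of the product is C3, with four different groups on it.

B3LYP-D3(BJ)/def2-SVP for energies, geometries and harmonic frequencies alike, an ideal gas at 298.15 K and 1 atm; in this class one molecule passes through the saddle point, and barriers count from the reactant at its lowest located minimum. Added here are the changes in zero-point energy and thermal enthalpy and the entropy term, which is minus the temperature times the change in entropy. The barrier goes from 25.1 kcal/mol in electronic energy to 24.2 kcal/mol in free energy: by -0.9 kcal/mol. In the 145 reactions counted for this class the median correction is -0.6 kcal/mol, four in five from -1.4 kcal/mol to +0.1 kcal/mol; here it lies inside that range. Among these reactions a correction of -0.6 kcal/mol brought the electronic barrier to the one in free energy, within a margin of 0.8 kcal/mol, in at least four cases in five. Here: 24.5 kcal/mol with the median correction, 24.2 kcal/mol by the calculation: 0.3 kcal/mol apart, inside the margin.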